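Here is today's step, with labels on the reacting atoms: `O=C[C@H]1[C@H](C(F)(F)F)[C@@H:7]2[C:3](=O)[O:5][C@H:1]1[CH:9]=[CH:4]2>>O=[C:3]=[O:5].O=C[C@H]1[C@H](C(F)(F)F)[CH:7]=[CH:4][CH:9]=[CH:1]1`.

The forecaster thought of the driving force straight away. Carbon dioxide should be an extremely stable fragment, and the diene left behind should be conjugated. The forecaster reasoned that the step would be strongly exergonic, so the transition state should be early and both breaking bonds should be only modestly stretched.

The step drawn here, read from left to right, is a retro-Diels-Alder loss of carbon dioxide from the bicyclic adduct of a 2-pyrone and an alkene.

What can you read off the drawing? A six-membered carbocycle runs through C1, C9, C4, C7 and two further carbons. A double bond joins C4 and C9. A lactone bridge spans the ring: O5 stands on C1, C3 stands on C7, O5 and C3 are bonded to each other, and C3 also carries a carbonyl oxygen. The aldehyde group stands on the ring carbon next to C1, and the trifluoromethyl group stands on the ring carbon next to C7. Which bonds must go? C7-C3 and C1-O5 break, and the bridge leaves as carbon dioxide. In the ring, C7-C4 rises to a double bond, C9-C1 rises to a double bond, and C4-C9 drops to a single bond, while in the bridge O5-C3 rises to a double bond. What stays behind is the diene `O=C[C@@H]1C=CC=C[C@H]1C(F)(F)F`.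

What about the lengths at the transition state? The forecaster pictured C1-O5 as a polar ester linkage that would lengthen readily. It reasoned that C7-C3 would be the stronger and less polar bond, and that it would have to stretch further before its electrons shifted. The forecaster guessed a length for each bond, with C7-C3 the longer one.

And the barrier? The forecaster assumed that the aldehyde and trifluoromethyl groups would withdraw electrons and would raise the barrier only mildly. It concluded with one figure for the free-energy barrier.

Now you can open the calculation, where the level is ωB97X-D/def2-TZVP//B3LYP-D3(BJ)/def2-SVP in the gas phase, the energies are given in free energy (harmonic, 1 atm) and a barrier is counted from the reactant at its lowest located minimum, unless something else is named. For the two ends of the path, you get a -23.4 kcal/mol reaction energy between the separate, relaxed molecules of the two sides, in free energy (harmonic, 1 atm) at ωB97X-D/def2-TZVP//B3LYP-D3(BJ)/def2-SVP in the gas phase.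

How high is the pass between them? The calculation gives a barrier that comes to 35.5 kcal/mol above the reactant at its lowest located minimum, in free energy (harmonic, 1 atm) at ωB97X-D/def2-TZVP//B3LYP-D3(BJ)/def2-SVP in the gas phase. The blind forecast of 30.0 kcal/mol for the barrier in free energy (harmonic, 1 atm) above the reactant at its lowest located minimum at ωB97X-D/def2-TZVP//B3LYP-D3(BJ)/def2-SVP in the gas phase lies 5.5 kcal/mol under the calculated value.

What does the top of that pass look like? The optimised structure has a single imaginary frequency of 562i cm-1. C7-C3 makes up 65% of the stretching of the two breaking bonds in the imaginary mode, and C1-O5 makes up 35% of the stretching of the two breaking bonds in the imaginary mode.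

Take the carbon-carbon bond on its own. For this bond you have a C7-C3 distance of 1.53 Å at the reactant end of the path and a C7-C3 distance of 1.80 Å at the transition state. The forecast of 2.20 Å for C7-C3 is 0.40 Å longer than the calculated value.

Now turn to the bond at the oxygen. Here you find a C1-O5 distance of 1.44 Å at the reactant end of the path and a C1-O5 distance of 2.15 Å at the transition state. The forecast of 2.15 Å for C1-O5 is exactly the calculated value and counts as a hit.

You also want bond orders for the last question, and here by bond order is meant the Wiberg bond order in the IAO basis, by charge the IAO charge, at B3LYP-D3(BJ)/def2-SVP. The two breaking bonds show a bond order of 0.58 for C7-C3 at the transition state and a bond order of 0.29 for C1-O5. The ring bonds stand at a bond order of 1.26 for C7-C4, a bond order of 1.42 for C9-C1 and a bond order of 1.46 for C4-C9. In the departing bridge you find a bond order of 1.49 for O5-C3.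

How far along the way is that? C7-C3 has covered 38% of the way to its product bond order, and C1-O5 has covered 68% of the way to its product bond order. On average the two breaking bonds stand at 53% of their change in bond order. The blind forecast that the transition state would be early does not hold: the transition state is central.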